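Which bonds change in the step `CC[C:3](=O)[N:4](C)/[CH:7]=[N:5]/c1ccoc1>>CC[C:3](=O)[N:5](c1ccoc1)/[CH:7]=[N:4]/C`, and what does the calculation give for its barrier?

C3-N5 has to form and C3-N4 has to break. The step drawn here, read from left to right, is a 1,3-shift of an acyl group between the two nitrogens of an amidine.

The reactant `CC[C:3](=O)[N:4](C)/[CH:7]=[N:5]/c1ccoc1` has its acyl group on N4. C3 is the carbonyl carbon of that group: it carries a doubly bonded oxygen and an ethyl group, and its third bond goes to N4. N4 also carries a methyl group and is joined by a single bond to C7, the central carbon of the amidine, which bears one hydrogen. C7 is double-bonded to N5. N5 carries a furan ring, five atoms with one oxygen, and the ring carbon bonded to N5 is not adjacent to the ring oxygen.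

In the step, C3 passes from N4 to N5. N4-C7 rises to a double bond, and C7-N5 drops to a single bond. The product `CC[C:3](=O)[N:5](/[CH:7]=[N:4]/C)c1ccoc1` has three carbon partners on N5: C3, C7 and the ring carbon of the furan. N4 has two carbon partners, C7 and the methyl carbon.

One level serves throughout, B3LYP-D3(BJ)/def2-SVP, and the energies are electronic; a barrier is counted from the reactant at its lowest located minimum; a solvent model enters by single points alone, on the geometries optimised in the gas phase. This step's barrier is 40.8 kcal/mol in the gas phase and 40.1 kcal/mol in a conductor-like polarizable continuum model of toluene; that makes a shift of -0.7 kcal/mol. Taking the 86 counted steps of the class together, the median shift of the barrier is -1.1 kcal/mol; eight of ten lie between -2.0 kcal/mol and -0.4 kcal/mol; this step belongs to those counted and lies within that span. As for a further step of this class, take 1.1 kcal/mol off the value in the gas phase, and the result estimates that step's barrier in the conductor-like model of toluene, the margin being 0.9 kcal/mol, the span's greatest distance from the median; the margin takes up the spread of the shift: how near a continuum model comes to a real solvent is another matter; at 0.9 kcal/mol the margin is over half of the median's 1.1 kcal/mol: the rule says which way the barrier shifts rather than how far. On the present step 40.8 kcal/mol less 1.1 kcal/mol comes out at 39.7 kcal/mol, while the conductor-like model of toluene gives 40.1 kcal/mol; the two lie 0.4 kcal/mol apart, inside the margin; had nothing been taken off, 0.7 kcal/mol would lie between the two.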